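`C1CC[CH:2]=[N+:6]([O-:7])C1.C[C:3]#[C:4]c1ncco1`

Let's put the ring on the board: five atoms, C2, N6 and O7 from one molecule, C3 and C4 from the other. We write the reaction as drawn beneath it: `C1CC[CH:2]=[N+:6]([O-:7])C1.C[C:3]#[C:4]c1ncco1>>C[C:3]1=[C:4](c2ncco2)[O:7][N:6]2CCCC[C@H:2]21`.

As drawn, from left to right, this step is a 1,3-dipolar cycloaddition of a nitrone to an alkyne.

Take the left-hand molecule, `[O-:7][N+:6]1=[CH:2]CCCC1`. C2 carries one hydrogen and is double-bonded to N6. N6 bears the formal positive charge and O7 the formal negative charge. C2 and N6 are both members of the ring of that molecule, which a chain of methylene groups closes. Now the right-hand molecule, `C[C:3]#[C:4]c1ncco1`. C3 and C4 are joined by the triple bond. C3 carries a methyl group, and C4 carries an oxazole ring, attached through the ring carbon between its nitrogen and its oxygen.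

Reading across the arrow, two bonds form, C2-C3 and O7-C4. C2-N6 drops to a single bond. C3-C4 is drawn triple on the left and double on the right. O7-N6 is drawn single on both sides, and the formal charges on N6 and O7 are gone on the right. C2 now bears C3, N6, a ring carbon and its hydrogen.

The drawing leaves the path itself open, and the path is what we want. For the numbers on the board, unless the sentence names something else, read every energy as electronic energy at B3LYP-D3(BJ)/def2-SVP in the gas phase and every barrier as measured from the complex of the two partners. Also, the bond orders are of Wiberg's kind, in the IAO basis.

We walk the path from the reactant end. The path runs in one stage. Where does the transition state lie? The transition state lies at 42% of the stretch of the path in which the bonds change. What do C2-C3 and O7-C4 look like there? 42% into the stretch of the path in which the bonds change, the electronic energy at B3LYP-D3(BJ)/def2-SVP in the gas phase stands at 16.1 kcal/mol above the complex of the two partners; C2-C3 is 2.16 Å long (bond order 0.36), O7-C4 is 2.18 Å long (0.27).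

How high is the barrier, then? The calculation puts the climb at a barrier of 16.1 kcal/mol in electronic energy above the complex of the two partners at B3LYP-D3(BJ)/def2-SVP in the gas phase. Beside it stands a barrier of 18.3 kcal/mol in electronic energy above the complex of the two partners at ωB97M-V/def2-TZVP//B3LYP-D3(BJ)/def2-SVP in the gas phase.

How far have the two forming bonds come at this point? The two forming bonds have made 31% of their change in bond order at the transition state, on average: by that measure (under 40% early, over 60% late) it is early; where it lies on the way, in per cent of the stretch, is another measure.

Then we look at C2-C3 and O7-C4 once more, on the other side of the transition state. 74% into the stretch of the path in which the bonds change, the electronic energy at B3LYP-D3(BJ)/def2-SVP in the gas phase stands at 0.5 kcal/mol above the complex of the two partners; C2-C3 is 1.73 Å long (bond order 0.82), O7-C4 is 1.84 Å long (0.64). The path goes on beyond the point at 74% of that stretch: the energy there is still 39.1 kcal/mol above the minimum at the product end of the path. Over the step as drawn, the calculation gives a reaction energy of -38.6 kcal/mol in electronic energy between the minima at the two ends of the path at B3LYP-D3(BJ)/def2-SVP in the gas phase.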